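`[H]/N=[CH:8]\[C:6](C)=[C:3](\N)[O:4]C`

Which of the bonds C8-O4, C6-C8, C3-O4 and C3-C6 are made and which are broken in `[H]/N=[CH:8]\[C:6](C)=[C:3](\N)[O:4]C>>[H]/N=[CH:8]\[O:4]C.C[C:6]#[C:3]N`?

A carbon-oxygen bond forms, a carbon-carbon bond breaks, a carbon-oxygen bond breaks and a carbon-carbon double bond becomes a triple bond: this pattern the step shares with the other members of its class, steps that start from one molecule, all from a public data set, all recomputed alike. The sorting looks at the changing bonds and at which of them share an atom, at nothing beyond in the molecule; the members hold up to 10 non-hydrogen atoms.

What does the reactant carry at these atoms? It is one open-chain molecule, and C3-C6 is its carbon-carbon double bond. C3 bears an amino group and a methoxy group, whose oxygen is O4. C6 bears a methyl group and C8. C8 is an imine carbon: it carries one hydrogen and a double bond to a nitrogen, and that nitrogen carries one hydrogen.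

Which way do the bonds change? O4 leaves C3 and binds C8: C3-O4 breaks and C8-O4 forms. C6-C8 breaks as well, and C3-C6 rises to a triple bond. At the saddle point the reacting atoms C3, O4, C8 and C6 form a ring of four atoms.

What comes out? Two molecules. In one, C8 now bears the methoxy oxygen O4 beside its hydrogen and its imine nitrogen, which makes this product an imidate. In the other, a triple bond joins C6, with its methyl group, to C3, with its amino group, which makes this product an ynamine.

Both barriers are electronic energies in the gas phase, counted from the minimum at the reactant end of the path, on geometries from B3LYP-D3(BJ)/def2-SVP. This step's barrier is 82.3 kcal/mol at B3LYP-D3(BJ)/def2-SVP and 83.0 kcal/mol at ωB97M-V/def2-TZVP: it moves by +0.7 kcal/mol. In its class, 87 steps computed alike, the same change comes to +0.3 kcal/mol in the median and to between -4.0 kcal/mol and +4.1 kcal/mol in eight of ten: this step lies inside that span. In the median the class hardly moves, by +0.3 kcal/mol: what matters is the allowance; the barrier at ωB97M-V/def2-TZVP of a next step computed alike is estimated by its barrier at B3LYP-D3(BJ)/def2-SVP with the class's median added, give or take 4.3 kcal/mol: it held in eight of ten or more of these steps. If nothing is added, this step's barrier at B3LYP-D3(BJ)/def2-SVP is 0.7 kcal/mol off the one at ωB97M-V/def2-TZVP; with the median added the sum reads 82.6 kcal/mol and misses by 0.4 kcal/mol: within the allowance. This step belongs to the 87 steps counted.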